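In the ethyl member, `CC/[N:1]=[N+:8](/C)[O-:4]` meets acetylene, `[CH:6]#[CH:5]`; in the methyl member, `C/[N:1]=[N+:8](/C)[O-:4]` meets the same partner. Each starting molecule has a chain of three atoms, N1, N8 and O4, with a formal positive charge on N8 and a formal negative charge on O4. N8 carries a methyl group in both members. The group that varies sits on N1, itself a reacting atom.

Which bonds change? N1-C6 forms and O4-C5 forms. N1-N8 drops to a single bond. The product is a five-membered ring, `CC[N:1]1[CH:6]=[CH:5][O:4][N:8]1C` or `C[N:1]1[CH:6]=[CH:5][O:4][N:8]1C`, with C5 and C6 joined by a double bond.

What should the extra carbon on N1 do to the barrier? The forecaster reasoned that an ethyl group would be a marginally better donor than a methyl group. That should slightly favour the interaction with acetylene. The forecaster thought that the extra carbon could rotate away from the incoming acetylene, and that any cost there would be minor. It expected the two effects to be tiny and to cancel in part. The forecaster concluded that the two barriers would be about the same, and that the ethyl member would have the marginally lower one, if anything.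

Unless something else is named, an energy here is an electronic energy at ωB97M-V/def2-TZVP on geometries from B3LYP-D3(BJ)/def2-SVP in the gas phase, and a barrier is counted from the separated molecules. The blind forecast that the two barriers would come out about the same does not hold: the barrier in electronic energy above the separated molecules at ωB97M-V/def2-TZVP//B3LYP-D3(BJ)/def2-SVP in the gas phase for the methyl member, 27.5 kcal/mol, is higher than that for the ethyl member, 26.0 kcal/mol. On the size of the gap, the blind forecast of 0.3 kcal/mol for the gap between the two barriers in electronic energy above the separated molecules at ωB97M-V/def2-TZVP//B3LYP-D3(BJ)/def2-SVP in the gas phase came out 1.2 kcal/mol too small. Read from one member to the other, the barrier in electronic energy above the separated molecules at ωB97M-V/def2-TZVP//B3LYP-D3(BJ)/def2-SVP in the gas phase of the ethyl member lies 1.5 kcal/mol below that of the methyl member.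

How do the forming bonds stand at each transition state, N1-C6 at the atom that carries the group and then O4-C5? The charges are IAO charges and the bond orders are of Wiberg's kind, in the IAO basis, at B3LYP-D3(BJ)/def2-SVP. Side by side, the two members are about the same in the N1-C6 distance, the O4-C5 distance, the charge on N1, the charge on O4, the charge on C6 and the charge on C5, all at the transition state. Within the ethyl member, N1-C6 and O4-C5 are about equally far along at the transition state of the ethyl member, and within the methyl member, N1-C6 and O4-C5 are about equally far along at the transition state of the methyl member. Along the path, the transition state is early in both members.

Where does the step end? For the two ring products, the reaction energy in electronic energy between the separate, relaxed molecules of the two sides at ωB97M-V/def2-TZVP//B3LYP-D3(BJ)/def2-SVP in the gas phase for the methyl member, -32.7 kcal/mol, is higher than that for the ethyl member, -34.5 kcal/mol.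

And at the level of the geometries themselves? The barrier in electronic energy above the separated molecules at B3LYP-D3(BJ)/def2-SVP in the gas phase for the methyl member, 22.4 kcal/mol, is higher than that for the ethyl member, 21.0 kcal/mol.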